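The partners in this step are an aryl bromide and a copper amidate complex: `c1ccc2oc(SCc3ccc[c:4]([Br:2])c3)nc2c1.[Cu:3]<-1(<-[n]2ccccc2-c2cccc[n]12)[N:1]1C(CCC1)=O>>[Cu:3]<-1([N:1]2C(CCC2)=O)([Br:2])([c:4]2cccc(CSc3nc4ccccc4o3)c2)<-[n]2ccccc2-c2cccc[n]12`. At the far end of the aryl bromide sits a benzoxazole, whose ring carbon between oxygen and nitrogen carries a sulfur atom. The sulfur leads through a methylene group to a benzene ring, where C4, meta to the methylene group, carries Br2. The walk ends at the metal, Cu3, in the other molecule. A neural network potential named OrbMol v2 produced both energies and geometries. The ligands on Cu3 at the start include bipyridine and a deprotonated pyrrolidinone. N1 is the ring nitrogen of the pyrrolidinone, bonded to Cu3 and to the carbonyl carbon of that ring. The drawing shows an oxidative addition of an aryl halide to a neutral copper complex. In the drawing Cu3-C4 and Cu3-Br2 form, and C4-Br2 breaks. At the start the two molecules lie together as one complex. At the start the aryl halide lies beside the complex and is not bound to Cu3, so the barrier holds its whole approach.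

The forecaster was given the drawing, the kind of step, the method and a note on the starting form, and no number. The forecaster read Cu3 as an electron-rich, low-coordinate centre with a filled d shell, made about as willing to give up electrons as this metal gets by the strong amidate donor and the accepting bipyridine. It judged that giving up those electrons was still costly, with a crowded product at the end. The aryl ring seemed only mildly activated, the thioether-bearing methylene group having almost no electronic effect on C4, while the distant benzoxazole might add dispersion contact to the start and raise the barrier a little. A concerted saddle point was pictured, with Cu3 attacking the carbon-bromine bond side-on and cleavage coming fairly late, as the metal first had to distort and push electron density into the antibonding orbital. From that reasoning the forecaster expected a well-stretched bond from C4 to Br2 and a bond from Cu3 to C4 already near its final length. With no surroundings to stabilise separated charge, a tall barrier seemed due, and the end was placed uphill, the new copper bonds failing to repay the lost carbon-bromine bond and the cost of oxidising the metal.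

The complex was taken as a singlet throughout. OrbMol v2 aims to copy ωB97M-V/def2-TZVPD, and a small network trained at that level on similar steps corrected the electronic energies. Zero-point energy is left out of the electronic energies. Barriers are counted from the starting minimum, as gas-phase electronic energy. The path crosses a saddle point 28.4 kcal/mol above the start. A single arrangement and conformer of the partners was followed, and a lower one may exist. For the barrier the forecast came to 30.0 kcal/mol, 1.6 kcal/mol too high. Counted from the start, the final form is 20.5 kcal/mol higher. The second minimum then faces a barrier of 7.9 kcal/mol for the way back. The forecast of 13.0 kcal/mol for the end minus the start was 7.5 kcal/mol too low.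

The account now turns to the geometry, starting at the aryl carbon. In the first minimum C4-Br2 is 1.90 Å, at the transition state 2.25 Å, in the second minimum 2.94 Å. For C4-Br2 in the transition state the guess was 2.22 Å, 0.03 Å too short. At the transition state Cu3-C4 is 2.05 Å, in the second minimum 1.89 Å. The forecast of 1.96 Å for Cu3-C4 in the transition structure ended up 0.09 Å too short. The remaining contacts at the metal complete the picture. Cu3-Br2 runs from 2.35 Å at the transition state to 2.30 Å in the second minimum. At the saddle point Cu3-N1 is 1.96 Å, in the second minimum 1.88 Å. The angle C4-Cu3-Br2 goes from 61° in the transition structure to 88° in the second minimum. At the saddle point the angle N1-Cu3-C4 is 92°, in the second minimum 82°. Copper holds one nitrogen of the chelating ligand only loosely at the end of this step.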